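The formyl member, as drawn, is `CC[C:6]#[N+:5][O-:3].C[C:2](C=O)=[CH2:8]>>CC[C:6]1=[N:5][O:3][C@@:2](C)(C=O)[CH2:8]1`. The methylsulfonyl member is `CC[C:6]#[N+:5][O-:3].CS(=O)(=O)[C:2](C)=[CH2:8]>>CC[C:6]1=[N:5][O:3][C@@:2](C)(S(C)(=O)=O)[CH2:8]1`. Each starts from the same nitrile oxide, `CC[C:6]#[N+:5][O-:3]`, whose ends are the carbon C6 and the oxygen O3. On the alkene partner, C2 carries a methyl group and the group that varies, and C8 is the unsubstituted methylene end. The varied group therefore sits directly on an atom that gains a bond. O3-C2 forms at that carbon and C6-C8 forms at the methylene end. The two new bonds close a ring of five atoms, C8-C2 drops to a single bond, and C6-N5 drops from a triple to a double bond.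

What should the varied group do to the barrier? From the structures one would expect the formyl group to act by direct conjugation and to lower the alkene's empty orbital strongly. The forecaster reasoned that the methylsulfonyl group would act mainly by induction and lower that orbital less effectively. It thought that this tetrahedral group would force the dipole into a less favourable approach at C2 and cost distortion energy. The forecaster expected the formyl member to have the lower barrier, and it guessed at the size of the gap too.

Here the level is ωB97M-V/def2-TZVP//B3LYP-D3(BJ)/def2-SVP in the gas phase, energies are told in electronic energy and a barrier is measured from the separated molecules, save where something else is named. The blind forecast that the formyl member would have the lower barrier does not hold: the barrier in electronic energy above the separated molecules at ωB97M-V/def2-TZVP//B3LYP-D3(BJ)/def2-SVP in the gas phase for the methylsulfonyl member, 10.1 kcal/mol, is lower than that for the formyl member, 12.0 kcal/mol. As to the size, the blind forecast of 2.0 kcal/mol for the gap by which the formyl member would lie below the other, both barriers taken in electronic energy above the separated molecules at ωB97M-V/def2-TZVP//B3LYP-D3(BJ)/def2-SVP in the gas phase, came out 3.9 kcal/mol too large. In the calculation, the barrier in electronic energy above the separated molecules at ωB97M-V/def2-TZVP//B3LYP-D3(BJ)/def2-SVP in the gas phase of the methylsulfonyl member lies 1.9 kcal/mol below that of the formyl member.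

What do the two transition states look like? In the formyl member the reacting atoms form a ring of five atoms, and the formyl group is s-cis. In the methylsulfonyl member the reacting atoms form a ring of five atoms as well.

The varied group stands on C2. The bonds to ask about are O3-C2, at that carbon, and then C6-C8, at the methylene end. Bond orders are Wiberg bond orders in the IAO basis, at B3LYP-D3(BJ)/def2-SVP. Taking these bonds in turn, the two members are about the same in the mean share of their change in bond order that the two forming bonds have made, the share of its change in bond order that C6-C8 has made and the share of its change in bond order that O3-C2 has made, all at the transition state.

How evenly do the two bonds change? The synchronicity at the transition state of the methylsulfonyl member, 0.78, is larger than that at the transition state of the formyl member, 0.69. And where on the path does the saddle point sit? The transition state is early in both members.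

The step ends in the ring of the product, and the reaction energy in electronic energy between the separate, relaxed molecules of the two sides at ωB97M-V/def2-TZVP//B3LYP-D3(BJ)/def2-SVP in the gas phase for the formyl member, -47.1 kcal/mol, is higher than that for the methylsulfonyl member, -52.6 kcal/mol. One further pair of barriers remains to be set side by side: the barrier in electronic energy above the separated molecules at B3LYP-D3(BJ)/def2-SVP in the gas phase for the formyl member, 6.6 kcal/mol, is higher than that for the methylsulfonyl member, 4.2 kcal/mol.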